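`c1ccc([C:7]2=[CH:8]CC[CH:3]=[CH:1]2)cc1.N#C[C:9]#[CH:2]`

What changes, atom by atom, between the two sides of this step, and where does the step stand in its class? A phenyl group sits on C7, next to the reacting carbon C8, and a cyano group sits on the reacting carbon C9, in the step `c1ccc([C:7]2=[CH:8]CC[CH:3]=[CH:1]2)cc1.N#C[C:9]#[CH:2]>>N#C[C:9]1=[CH:2][C@@H:8]2CC[C@H:3]1[CH:1]=[C:7]2c1ccccc1`. The step drawn here, read from left to right, is a Diels-Alder reaction with an alkyne as the dienophile.

The diene is `[CH:3]1=[CH:1][C:7](c2ccccc2)=[CH:8]CC1`, a six-membered carbocycle with the double bonds C7-C8 and C3-C1, joined through the single bond C1-C7. Two methylene carbons complete the ring between C8 and C3. C8 and C3 are the ends of the diene, and each carries one hydrogen. C7 and C1 are its inner carbons, with the phenyl group on C7 and one hydrogen on C1. The alkyne is `[CH:2]#[C:9]C#N`, with the cyano group on C9 and one hydrogen on C2.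

The product is the bicyclic diene `N#C[C:9]1=[CH:2][C@@H:8]2CC[C@H:3]1[CH:1]=[C:7]2c1ccccc1`. Two new single bonds join the partners: C3-C9 forms, and C8-C2 forms. The cyano-bearing carbon is therefore bonded to C3, and the hydrogen-bearing alkyne carbon to C8, the neighbour of the phenyl-bearing C7. Within the former diene, C1-C7 rises to a double bond, while C3-C1 and C7-C8 each drop to a single bond. C9-C2, a triple bond in the alkyne, drops to a double bond. C3 and C8 are the bridgeheads of the product. Three bridges link them: C1 and C7, C9 and C2, and the two methylene carbons.

The comparison is of electronic energies in the gas phase; reaction energies are differences between the separate, relaxed molecules of the two sides; one set of geometries, optimised at B3LYP-D3(BJ)/def2-SVP, serves both levels. This step's reaction energy is -56.3 kcal/mol at B3LYP-D3(BJ)/def2-SVP and -50.2 kcal/mol at B3LYP-D3(BJ)/def2-TZVP: a shift of +6.1 kcal/mol. In this class, with 121 steps counted, the shift has its median at +5.7 kcal/mol; +4.9 kcal/mol to +8.3 kcal/mol holds eight of ten; among those counted, this step lies inside that span. With a further step of this class in hand, add 5.7 kcal/mol to the value at B3LYP-D3(BJ)/def2-SVP, and the result estimates its reaction energy at B3LYP-D3(BJ)/def2-TZVP; the margin is 2.6 kcal/mol, that span's farthest reach from its median; what the margin covers is the shift's spread among the counted steps, not the error of either level. For this step the rule yields -56.3 kcal/mol plus 5.7 kcal/mol, that is -50.6 kcal/mol; the value computed at B3LYP-D3(BJ)/def2-TZVP is -50.2 kcal/mol; the difference, 0.4 kcal/mol, is inside the margin.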